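Which bonds change when these two molecules react, `C=C[C:2]([CH:3]=[CH2:8])=[O:4].C1C[CH:9]=[CH:5]O1>>C=C[C:2]1=[CH:3][CH2:8][C@H:9]2CCO[C@H:5]2[O:4]1`, and how high is the barrier?

Begin with the ring of atoms in which the bonds change: at the transition state the reacting atoms form a ring of six, running O4, C2, C3, C8, C9, C5 and back to O4, and the shape is endo. Four of those atoms come from the ketone, `C=C[C:2](=[O:4])[CH:3]=[CH2:8]`. Read them along the chain: the carbonyl oxygen O4, the carbonyl carbon C2, then C3 and its methylene end C8, which make up one of the two vinyl groups on C2. The remaining two atoms come from the cyclic enol ether, `[CH:9]1=[CH:5]OCC1`. C5 and C9 are the two carbons of its one double bond; C5 carries the ring oxygen, and C9 carries a ring methylene.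

Keep that numbering in hand and go round the atoms one bond at a time. Two bonds form. C8-C9 forms between the methylene end of the vinyl group and the enol ether, and O4-C5 forms between the carbonyl oxygen and the carbon that carries the ring oxygen. No bond breaks outright, but the double bonds must shift to give each atom its proper valence. C9-C5 drops to a single bond. C2-O4 drops to a single bond, and C8-C3 drops to a single bond as well. C3-C2 rises to a double bond.

Now read the product, `C=C[C:2]1=[CH:3][CH2:8][C@H:9]2CCO[C@H:5]2[O:4]1`. It holds two fused rings that share C9 and C5. The six-membered ring contains O4 and the double bond between C2 and C3. The five-membered ring is the ring of the enol ether, now saturated. C5 bears both O4 and the ring oxygen, so it is an acetal carbon, and C9 and C5 are both drawn as stereocentres. The second vinyl group on C2 stands unchanged in the product.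

Energies are electronic, at B3LYP-D3(BJ)/def2-SVP; the barrier is counted from the complex of the two partners; each number in a solvent rests on single points at the gas-phase geometries and is set against the gas phase; 0.5 kcal/mol or less counts as about the same. The calculation finds for this step a barrier of 16.1 kcal/mol in the gas phase. The conductor-like model lowers the barrier by 1.6 kcal/mol in acetonitrile and lowers it by 0.8 kcal/mol in toluene. SMD lowers the barrier by 1.7 kcal/mol in acetonitrile and lowers it by 0.7 kcal/mol in toluene. The conductor-like model and SMD lie within 0.5 kcal/mol of each other in the barrier, for each solvent. Charges are IAO charges. The labelled atoms are O4, C2, C3 and C8 of the ketone and C9 and C5 of the enol ether; C8-C9 and O4-C5 form, C3-C2 rises to a double bond, and C8-C3, C2-O4 and C9-C5 drop to single bonds. Signs aside, the labelled atoms bear about as much charge at the transition state as at the reactant end of the path: within 0.10 e. Take the 8,461 steps computed alike whose labelled atoms bear about as much charge, signs aside, at the transition state, within 0.10 e: in every 100 of them acetonitrile in the conductor-like model lowers the barrier in 54, leaves it about the same in 33 and raises it in 13; this step is among the 54 with the lower barrier; in SMD acetonitrile lowers this step's barrier.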